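`CC[C@@:3]1(c2cc(F)cc(F)c2)[CH2:4][C:9](=O)[O:8]1>>CC[C:3](c1cc(F)cc(F)c1)=[CH2:4].O=[C:9]=[O:8]`

`CC[C@@:3]1(c2cccc(Cl)c2)[CH2:4][C:9](=O)[O:8]1>>CC[C:3](c1cccc(Cl)c1)=[CH2:4].O=[C:9]=[O:8]`

As drawn, from left to right, either reaction is a loss of carbon dioxide from a beta-lactone ([2+2] cycloreversion to an alkene).

The single change between the two structures is the aryl group on C3: the 3,5-difluorophenyl member carries a phenyl ring with a fluorine atom at both meta positions, and the 3-chlorophenyl member carries a phenyl ring with a chlorine atom at one meta position. Each reactant is a four-membered ring of three carbons and one oxygen. In both members, C3 is bonded to the ring oxygen O8 and to C4, a methylene carbon; C4 is bonded to the carbonyl carbon C9, and C9 closes the ring through O8. Beside the aryl group, C3 bears an ethyl group. In both reactions two bonds break, C4-C9 and C3-O8, and no bond forms between atoms that were apart. C4-C3 rises to a double bond, and O8-C9 rises to a double bond. The changed group thus stands directly on C3, an atom that loses its bond to oxygen, while the halogen atoms stand further off, on the phenyl ring, each on a carbon two bonds from the ring carbon attached to C3. The products of each reaction are carbon dioxide, made up of C9, O8 and the carbonyl oxygen, and an alkene in which C3 keeps the ethyl and aryl groups and C4 is a terminal methylene carbon.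

No lower barrier is named where the two lie within 1.0 kcal/mol; the two barriers have the same kind of zero: the reactant at its lowest located minimum; each structure is the one optimised at B3LYP-D3(BJ)/def2-SVP, whatever the level of its energy; all barriers here are electronic energies in the gas phase. The 3,5-difluorophenyl member's barrier stands at 34.0 kcal/mol and the 3-chlorophenyl member's at 33.2 kcal/mol at B3LYP-D3(BJ)/def2-SVP; the gap, 0.8 kcal/mol, is too close to call. The 3,5-difluorophenyl member comes to a barrier of 40.2 kcal/mol at ωB97M-V/def2-TZVP, the 3-chlorophenyl member to one of 39.1 kcal/mol; the 3-chlorophenyl member's is the lower by 1.1 kcal/mol. From B3LYP-D3(BJ)/def2-SVP to ωB97M-V/def2-TZVP the 3,5-difluorophenyl member's barrier moves by +6.2 kcal/mol and the 3-chlorophenyl member's by +5.9 kcal/mol; the gap, the 3-chlorophenyl member's barrier less the 3,5-difluorophenyl member's, goes from -0.8 kcal/mol to -1.1 kcal/mol: a move of 0.3 kcal/mol. Across 196 counted pairs of 106 reactions in this class, the median size of a barrier's move is 6.1 kcal/mol, that of a gap's move 0.8 kcal/mol; 2.0 kcal/mol or less is the move of eight gaps in ten; taken over the 151 pairs whose gap is called at B3LYP-D3(BJ)/def2-SVP: the same order at ωB97M-V/def2-TZVP in 119, the other order in 4, too close to call in 28; the class's count takes in this pair too. When a further pair of the class is taken up, take the gap at B3LYP-D3(BJ)/def2-SVP as the estimate of the gap at ωB97M-V/def2-TZVP, usually to within 2.0 kcal/mol; against a gap's 0.8 kcal/mol, a barrier's own median move is 6.1 kcal/mol: twice as much or more; these numbers are on the change of level alone, not on how true either level is. The gap of this pair moves by 0.3 kcal/mol, which lies within the 2.0 kcal/mol that covers eight cases of ten; too close to call at B3LYP-D3(BJ)/def2-SVP, the pair's order is called at ωB97M-V/def2-TZVP: the 3-chlorophenyl member has the lower barrier.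

How often such an estimate holds was counted on some computed cases of the class; for further cases it may hold less often.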